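Question: for the addition of `Br[C:4]#[N+:7][O-:8]` to `N#CCOC(=O)[CH:6]=[CH2:9]`, follow the reaction along its computed path and say where the transition state lies, what the barrier is, and how the two new bonds develop.

The reacting atoms close a ring of five: C4, N7 and O8 from the first molecule, C6 and C9 from the alkene of the second. In `[O-:8][N+:7]#[C:4]Br` the carbon C4 carries bromine and is drawn with a triple bond to N7, which bears a formal positive charge; O8, attached to N7, bears the formal negative charge. In `[CH2:9]=[CH:6]C(=O)OCC#N` the carbon C6 carries the ester group, whose alkoxy part ends in a cyano group, and C9 is the unsubstituted methylene end. The product is `N#CCOC(=O)[C@@H:6]1[C:4](Br)=[N:7][O:8][CH2:9]1`. Reading its ring atom by atom shows what has to happen. C4-C6 forms and O8-C9 forms. C4-N7 drops to a double bond. C6-C9 drops to a single bond. So the brominated carbon ends up next to the ring carbon that carries the ester, and the oxygen ends up on the methylene carbon. At the transition state, the ester carbonyl group is s-cis to the reacting C6-C9 double bond.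

Three things are open. Is there one stage on the path or are there several? Where in the course of the bond changes does the energy reach its top, and how high is that top? Which of the two new bonds has come further at that top?

Two conventions are needed for the answer. For the energies, unless something else is named, an energy here is an electronic energy at B3LYP-D3(BJ)/def2-SVP in the gas phase, and a barrier is counted from the complex of the two partners. For the bonding, the bond orders are of Wiberg's kind, in the IAO basis.

On the course of the reaction as a whole, the path has a single stage. The walk starts at the reactant end, where the thing to look at is the pair of gaps across which the ring has to close, carbon to carbon on one side and oxygen to carbon on the other: 2% into the stretch of the path in which the bonds change, the electronic energy at B3LYP-D3(BJ)/def2-SVP in the gas phase stands at 5.0 kcal/mol above the complex of the two partners; C4-C6 is 2.71 Å long (bond order 0.04), O8-C9 is 2.54 Å long (0.07).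

Next comes the top of the profile. As for its position, the transition state comes at 37% of the stretch of the path in which the bonds change. In terms of bonding, judged by how far the bond changes have come, the transition state is early. The comparison of the two closing contacts is answered directly: at the transition state, O8-C9 and C4-C6 are about equally far along. The same comparison can be put for the midpoint of each bond's change. On the carbon side, C4-C6 is half changed at 56% of the stretch of the path in which the bonds change; on the oxygen side, O8-C9 is half changed at 54% of that stretch.

How high is the top? The path's own level yields a barrier of 10.7 kcal/mol in electronic energy above the complex of the two partners at B3LYP-D3(BJ)/def2-SVP in the gas phase. A single-point energy on the same geometries gives a barrier of 13.8 kcal/mol in electronic energy above the complex of the two partners at ωB97M-V/def2-TZVP//B3LYP-D3(BJ)/def2-SVP in the gas phase.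

Beyond the top, the same two contacts are the ones to watch, now on the product side, along with the energy relative to the starting complex: 75% into the stretch of the path in which the bonds change, the electronic energy at B3LYP-D3(BJ)/def2-SVP in the gas phase stands at 7.3 kcal/mol below the complex of the two partners; C4-C6 is 1.86 Å long (bond order 0.73), O8-C9 is 1.82 Å long (0.70).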